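What can be read off the drawings before any energy is asked for? The first partner, `N#C[C:7]#[N+:5][O-:1]`, carries a cyano group on C7; C7 is triply bonded to N5, which bears a formal positive charge, and O1 bears the negative one. The second partner, `C[N:6](C)/[CH:8]=[CH:3]/C=O`, has a dimethylamino group, through N6, on C8 and a formyl group on C3. In the product `C[N:6](C)[C@H:8]1[C:7](C#N)=[N:5][O:1][C@@H:3]1C=O` there are two new bonds: C7-C8 forms and O1-C3 forms. The ring drawn in the product has five members, and N6 stays outside it.

What would one say of the energies from these drawings alone? The forecaster reasoned, mistakenly, that the amino group pushes electron density onto C8 and that the formyl group pulls it from C3; in fact these groups make C3 the nucleophilic end of the alkene and C8 the electrophilic one. It reasoned that the cyano group makes C7 electrophilic, so that, with C8 taken to be electron-rich, the carbon-carbon contact should be the dominant one. The forecaster concluded that this pairing should make the barrier small compared with that of an unactivated alkene. The s-cis arrangement of the enal was expected to change the climb hardly at all. For the reaction energy the forecaster argued that two pi bonds would be traded for two sigma bonds in an unstrained ring. The forecaster thought that the lost conjugation of both partners would count against this, yet it expected a strongly exothermic step.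

Which convention has to be fixed before a number means anything? Here the level is ωB97M-V/def2-TZVP//B3LYP-D3(BJ)/def2-SVP in the gas phase and the energies are given in electronic energy, unless something else is named; a barrier is counted from the separated molecules. With that settled, the saddle point has a barrier in electronic energy above the separated molecules at ωB97M-V/def2-TZVP//B3LYP-D3(BJ)/def2-SVP in the gas phase that comes to 17.6 kcal/mol. On the height of the climb, the blind forecast of 10.0 kcal/mol for the barrier in electronic energy above the separated molecules at ωB97M-V/def2-TZVP//B3LYP-D3(BJ)/def2-SVP in the gas phase came out 7.6 kcal/mol too low. Across the whole step the calculation finds a reaction energy in electronic energy between the separate, relaxed molecules of the two sides at ωB97M-V/def2-TZVP//B3LYP-D3(BJ)/def2-SVP in the gas phase that comes to -37.5 kcal/mol. The blind forecast of -46.0 kcal/mol for the reaction energy in electronic energy between the separate, relaxed molecules of the two sides at ωB97M-V/def2-TZVP//B3LYP-D3(BJ)/def2-SVP in the gas phase came out 8.5 kcal/mol too low.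

From where else can one count? The two partners form a complex on the way, and from that starting point the same saddle point shows a barrier in electronic energy above the complex of the two partners at ωB97M-V/def2-TZVP//B3LYP-D3(BJ)/def2-SVP in the gas phase that comes to 25.1 kcal/mol. At the level of the geometry itself, counted from the complex of the two partners the barrier in electronic energy at B3LYP-D3(BJ)/def2-SVP in the gas phase is 9.3 kcal/mol higher than counted from the separated molecules. Keep basis-set superposition in mind: with a double-zeta basis, partners that sit close use each other's basis functions, so the complex and the saddle point both come out a few kcal/mol too low relative to the separated molecules.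

What do other levels make of the same geometries? Side by side, the barrier in electronic energy above the separated molecules in the gas phase, always with the saddle point and the minima on both sides as optimised at B3LYP-D3(BJ)/def2-SVP, comes to 14.2 kcal/mol at B3LYP-D3(BJ)/def2-SVP, 19.3 kcal/mol at B3LYP/6-31G(d), 18.7 kcal/mol at M06-2X/6-311+G(d,p), 18.3 kcal/mol at ωB97X-D/6-311+G(d,p) and 17.6 kcal/mol at ωB97M-V/def2-TZVP.

What does a surrounding medium do? For the acetonitrile model, going from the gas phase to the SMD (solvation model based on density) continuum model of acetonitrile at B3LYP-D3(BJ)/def2-SVP, in electronic energy, raises the barrier, counted from the separated molecules, by 2.1 kcal/mol. For the toluene model, going from the gas phase to the SMD (solvation model based on density) continuum model of toluene at B3LYP-D3(BJ)/def2-SVP, in electronic energy, raises the barrier, counted from the separated molecules, by 2.3 kcal/mol.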